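The reactant `C[C@@]1(O)C[N:1]2[CH2:6][C@H]21` is a bicyclic amine in which a three-membered ring and a four-membered ring share one bond. N1 is the bridgehead nitrogen: it is bonded to the methylene carbon C6, to the methine carbon that the two rings have in common, and to the methylene group of the four-membered ring. That ring also holds a quaternary carbon bearing a methyl group and a hydroxyl group, one position removed from the reacting atoms. C6 carries two hydrogen atoms, one of them H6, and it is directly attached to N1. With labels on the reacting atoms the step is written `C[C@@]1(O)C[N:1]2[C@H]1[CH2:6]2>>C[C@@]1(O)C[NH+:1]2[C@H]1[CH-:6]2`. The C6-H6 bond breaks and the N1-H6 bond forms, so the hydrogen moves between two atoms that are themselves bonded to each other. The ring skeleton is drawn unchanged. In the product `C[C@@]1(O)C[NH+:1]2[CH-:6][C@H]21` the nitrogen has four substituents and a formal positive charge, and the neighbouring C6 keeps one hydrogen and a formal negative charge; the molecule as a whole stays neutral.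

The saddle point and the minima on both sides of it were optimised at B3LYP-D3(BJ)/def2-SVP, and each further level is a single point on those geometries. How high is the barrier for this hydrogen shift? How does the number differ when the energy is evaluated at another level? As a convention, what follows is electronic energy at B3LYP-D3(BJ)/def2-SVP in the gas phase wherever nothing else is named, with each barrier counted from the minimum at the reactant end of the path.

The shifts are taken level by level. With the same basis set, in electronic energy in the gas phase, the change from B3LYP-D3(BJ)/def2-SVP to B3LYP/def2-SVP//B3LYP-D3(BJ)/def2-SVP moves the barrier, counted from the minimum at the reactant end of the path, by 0.4 kcal/mol, which counts as about the same. For the next level, in electronic energy in the gas phase, the change from B3LYP-D3(BJ)/def2-SVP to M06-2X/def2-TZVP//B3LYP-D3(BJ)/def2-SVP raises the barrier, counted from the minimum at the reactant end of the path, by 1.4 kcal/mol. For the remaining level, in electronic energy in the gas phase, the change from B3LYP-D3(BJ)/def2-SVP to ωB97M-V/def2-TZVP//B3LYP-D3(BJ)/def2-SVP moves the barrier, counted from the minimum at the reactant end of the path, by 0.3 kcal/mol, which counts as about the same.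

The barriers themselves come in the same order of levels: on the geometries optimised at B3LYP-D3(BJ)/def2-SVP, the saddle point's and those of the minima on both sides, the barrier in electronic energy above the minimum at the reactant end of the path in the gas phase comes to 65.7 kcal/mol at B3LYP-D3(BJ)/def2-SVP, 66.2 kcal/mol at B3LYP/def2-SVP, 67.2 kcal/mol at M06-2X/def2-TZVP and 65.5 kcal/mol at ωB97M-V/def2-TZVP.

What does the charge-separated product cost relative to the amine? The geometry's own level yields a reaction energy of 47.9 kcal/mol in electronic energy between the minima at the two ends of the path at B3LYP-D3(BJ)/def2-SVP in the gas phase. The single point that comes next has a reaction energy of 48.5 kcal/mol in electronic energy between the minima at the two ends of the path at B3LYP/def2-SVP//B3LYP-D3(BJ)/def2-SVP in the gas phase. Then there is a reaction energy of 48.0 kcal/mol in electronic energy between the minima at the two ends of the path at M06-2X/def2-TZVP//B3LYP-D3(BJ)/def2-SVP in the gas phase. The series closes with a reaction energy of 47.7 kcal/mol in electronic energy between the minima at the two ends of the path at ωB97M-V/def2-TZVP//B3LYP-D3(BJ)/def2-SVP in the gas phase.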